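`O=[c:2]1[o:6][n:9][c:7](-[c:3]2ccc(-c3ncco3)s2)[o:5]1`

Let's look at what sits on the ring before we move anything. We have a five-membered ring made of C2, O6, N9, C7 and O5. C2 carries a carbonyl oxygen outside the ring and is bonded to both ring oxygens. O6 is tied to N9, so the ring holds a nitrogen-oxygen bond. C7 is bonded to N9 and O5 and carries a thiophene through C3, and that thiophene bears an oxazole on its other carbon next to sulfur.

Written out with labels, the step is `O=[c:2]1[o:6][n:9][c:7](-[c:3]2ccc(-c3ncco3)s2)[o:5]1>>O=[C:2]=[O:6].c1coc(-c2cc[c:3]([N:9]=[C:7]=[O:5])s2)n1`.

The step drawn here, read from left to right, is a loss of carbon dioxide from a dioxazolone to an isocyanate (the Lossen type).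

Reading the two sides against each other, we see that C3-N9 forms, while C3-C7, N9-O6 and C2-O5 break. C2 leaves with its two oxygens as carbon dioxide, and C7 stays with N9 and O5 in the isocyanate.

What would someone holding only these drawings say? The forecaster pictured the thienyl carbon sliding from C7 onto N9 in the same transition state that releases carbon dioxide. It reasoned that reorganising several bonds at once would cost energy, with the nitrogen-oxygen cleavage as the key event. The thienyl group should migrate readily, and that should moderate the barrier. The forecaster argued that carbon dioxide and the two cumulated double bonds of the isocyanate would make the step strongly downhill.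

Now we need a convention for the count. Unless something else is named, barriers are counted from the reactant at its lowest located minimum and given in electronic energy, in the gas phase, at ωB97M-V/def2-TZVP//B3LYP-D3(BJ)/def2-SVP. The calculation gives a barrier of 44.4 kcal/mol in electronic energy above the reactant at its lowest located minimum at ωB97M-V/def2-TZVP//B3LYP-D3(BJ)/def2-SVP in the gas phase. The blind forecast of 34.0 kcal/mol for the barrier in electronic energy above the reactant at its lowest located minimum at ωB97M-V/def2-TZVP//B3LYP-D3(BJ)/def2-SVP in the gas phase was 10.4 kcal/mol too low.

From where do we count? The path has its own minimum at the reactant end, and that gives us a second starting point. Counting from there, we arrive at a barrier of 43.8 kcal/mol in electronic energy above the minimum at the reactant end of the path at ωB97M-V/def2-TZVP//B3LYP-D3(BJ)/def2-SVP in the gas phase.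

Next we turn to the level of theory. With the saddle point and the minima on both sides kept as optimised at B3LYP-D3(BJ)/def2-SVP, the barrier in electronic energy above the reactant at its lowest located minimum in the gas phase comes to 40.7 kcal/mol at B3LYP-D3(BJ)/def2-SVP, 40.0 kcal/mol at B3LYP/6-31G(d), 48.4 kcal/mol at ωB97X-D/def2-SVP and 44.4 kcal/mol at ωB97M-V/def2-TZVP. Two of those entries deserve a second look on the board. With B3LYP-D3(BJ)/def2-SVP as the reference, B3LYP/6-31G(d)//B3LYP-D3(BJ)/def2-SVP moves the barrier, counted from the reactant at its lowest located minimum, by no more than 0.7 kcal/mol, in electronic energy in the gas phase: the two values count as about the same. With B3LYP-D3(BJ)/def2-SVP as the reference, ωB97X-D/def2-SVP//B3LYP-D3(BJ)/def2-SVP gives a barrier, counted from the reactant at its lowest located minimum, that is 7.7 kcal/mol higher, in electronic energy in the gas phase.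

Where does the step lead? The path ends with a -39.3 kcal/mol reaction energy in electronic energy between the minima at the two ends of the path at ωB97M-V/def2-TZVP//B3LYP-D3(BJ)/def2-SVP in the gas phase. We also write down a -44.3 kcal/mol reaction energy in electronic energy between the minima at the two ends of the path at B3LYP-D3(BJ)/def2-SVP in the gas phase. The separated products give a -36.3 kcal/mol reaction energy in electronic energy between the separate, relaxed molecules of the two sides at ωB97M-V/def2-TZVP//B3LYP-D3(BJ)/def2-SVP in the gas phase. The blind forecast of -55.0 kcal/mol for the reaction energy in electronic energy between the separate, relaxed molecules of the two sides at ωB97M-V/def2-TZVP//B3LYP-D3(BJ)/def2-SVP in the gas phase was 18.7 kcal/mol too low.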